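Let us begin at the reactant end, with the two partners side by side on the board and every bond as drawn. On the left we have `C[S:2]c1c(F)c(F)c(F)c(F)c1F`: the sulfur S2 carries a methyl group and a pentafluorophenyl ring. On the right stands `C[C:8](=[O:5])[O:3][OH:4]`: C8 carries a methyl group, a double bond to O5 and a single bond to O3, and O3 is joined to O4, which bears H4.

Now we go to the other end of the arrow, where we find `C[S@@:2](c1c(F)c(F)c(F)c(F)c1F)=[O:4]` and `C[C:8]([OH:5])=[O:3]`. O4 has gone over to the sulfur, the former H4 sits on O5, and O3 stays on C8. So we can read off what has to change. S2-O4 forms, and H4-O5 forms. O4-H4 breaks, and O4-O3 breaks. O3-C8 rises to a double bond, and C8-O5 drops to a single bond.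

That leaves us with three open questions. Where along the path does the transition state lie? How high is the barrier? And do these bonds change together or one after the other?

We need two conventions on the board for the numbers. Barriers are counted from the complex of the two partners; unless something else is named they are given in electronic energy, in the gas phase, at B3LYP-D3(BJ)/def2-SVP. Also, by bond order is meant the Wiberg bond order in the IAO basis.

Now we walk along the path from the reactant end. Our eyes go to the sulfur and O4, then to O4 with its neighbours O3 and H4, and then to H4 and O5. In the calculation, 1% into the stretch of the path in which the bonds change, the electronic energy at B3LYP-D3(BJ)/def2-SVP in the gas phase stands at 10.7 kcal/mol above the complex of the two partners; S2-O4 is 2.53 Å long (bond order 0.07), H4-O5 is 1.75 Å long (0.10), O4-H4 is 0.99 Å long (0.75), O4-O3 is 1.46 Å long (0.91).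

Next we look for the saddle point. Where does it lie on this stretch? The transition state comes at 49% of the stretch of the path in which the bonds change. The same four bonds are the ones to read there, starting again at the sulfur: 49% into the stretch of the path in which the bonds change, the electronic energy at B3LYP-D3(BJ)/def2-SVP in the gas phase stands at 21.1 kcal/mol above the complex of the two partners; S2-O4 is 2.05 Å long (bond order 0.49), H4-O5 is 1.59 Å long (0.17), O4-H4 is 1.02 Å long (0.69), O4-O3 is 1.89 Å long (0.45).

How high is this point? The climb comes out as a barrier in electronic energy above the complex of the two partners at B3LYP-D3(BJ)/def2-SVP in the gas phase that comes to 21.1 kcal/mol. Next to it on the board goes a barrier in electronic energy above the complex of the two partners at ωB97M-V/def2-TZVP//B3LYP-D3(BJ)/def2-SVP in the gas phase that comes to 26.5 kcal/mol.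

Let us stay at the saddle point and set the bonds side by side. Here, S2-O4 is further along than O4-H4 at the transition state, and O4-O3 is further along than H4-O5 at the transition state. Judged by how far the bond changes have come, the transition state is early.

Now for our last question, which takes in the whole path. Do the changes fall into separate stretches? Along the path the bonds change in one stage. As for the sequence, along the path S2-O4 changes before O4-H4, and along the path O4-H4 lags behind O4-O3. The two bonds to H4 form a pair of their own: along the path H4-O5 and O4-H4 change together.

We can put positions on each of these bonds. For the two bonds at O4 that involve the heavier atoms, O4-O3 reaches half of its change at 45% of the stretch of the path in which the bonds change, and S2-O4 reaches half of its change at 57% of that stretch. For the pair at the hydrogen, O4-H4 reaches half of its change at 84% of that stretch, and H4-O5 reaches half of its change at 83% of that stretch.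

That brings us to the product end of the stretch. There we read the sulfur and O4 once more, and then the hydrogen between its two oxygens. On the computed path, 98% into the stretch of the path in which the bonds change, the electronic energy at B3LYP-D3(BJ)/def2-SVP in the gas phase stands at 7.6 kcal/mol below the complex of the two partners; S2-O4 is 1.63 Å long (bond order 1.07), H4-O5 is 1.02 Å long (0.67), O4-H4 is 1.54 Å long (0.19), O4-O3 is 2.29 Å long (0.03).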